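What changes in the step `C[CH:8]=[O:7].C/N=[CH:3]/[OH:2]>>CN=[C:3]=[O:2].C[CH2:8][OH:7]`, and where does its barrier stand among the steps of its class? Bonds C8-H3 and O7-H2 have to be made, and bonds H3-C3 and H2-O2 have to be broken. A carbon-hydrogen bond forms, a hydrogen-oxygen bond forms, a carbon-hydrogen bond breaks, a hydrogen-oxygen bond breaks, a carbon-oxygen single bond becomes a double bond and a carbon-oxygen double bond becomes a single bond: this pattern the step shares with the other members of its class, steps that start from two molecules, all from a public data set, all recomputed alike. Membership goes by the changing bonds and by which of them share an atom, not by what else the molecules bear; the largest member has 9 non-hydrogen atoms.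

One reactant is acetaldehyde: C8 bears a methyl group and one hydrogen and is double-bonded to O7, which bears no hydrogen. The other is an imidic acid: C3 bears H3, is singly bonded to the hydroxyl oxygen O2, and is double-bonded to a nitrogen that carries a methyl group; O2 bears H2. Both reactants are neutral as drawn. Two hydrogens change partners in this one step: H3 passes from C3 to C8, a carbon-to-carbon transfer, and H2 passes from O2 to O7, an oxygen-to-oxygen transfer. At the saddle point the reacting atoms form a ring of six atoms: C8, H3, C3, O2, H2 and O7. C3-O2 rises to a double bond, and C8-O7 drops to a single bond. The products are methyl isocyanate, in which C3 bears only two double bonds, one to nitrogen and one to O2, and ethanol, in which C8 now bears the former H3 and O7 now bears the former H2.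

Barriers from the separated molecules, in electronic energy, in the gas phase, on geometries optimised at B3LYP-D3(BJ)/def2-SVP. This step's barrier reads 31.6 kcal/mol at M06-2X/def2-TZVP and 33.4 kcal/mol at ωB97M-V/def2-TZVP, a move by +1.8 kcal/mol. Over 30 steps of the class, computed alike, that change has a median of +1.1 kcal/mol; its middle eight tenths run from +0.3 kcal/mol to +1.7 kcal/mol: this step lies over the upper end of that span. Take the barrier at M06-2X/def2-TZVP of a next step computed alike and add the median of its class; the barrier at ωB97M-V/def2-TZVP should lie within 0.8 kcal/mol of that: eight of ten or more of the counted steps lay inside. This step's own barriers, 31.6 kcal/mol at M06-2X/def2-TZVP and 33.4 kcal/mol at ωB97M-V/def2-TZVP, differ by 1.8 kcal/mol; once the median is added the distance is 0.7 kcal/mol (the sum: 32.7 kcal/mol): within the allowance; the allowance is the greater distance from the median to an end of the span, so a step past the end nearer the median may still lie within it. This step is one of the 30 steps counted.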